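How close does a forecast made from the structures alone come to the calculation for this step?

The forecaster could see the structures, the bonds that change, the level, the medium and what was asked. It could see no number of the calculation. The step before it was `C[C:2]([CH:5]=[CH2:3])=[CH2:8].c1cncc(C[CH:9]=[O:1])c1>>C[C:2]1=[CH:5][CH2:3][O:1][C@@H:9](Cc2cccnc2)[CH2:8]1`. The step drawn here, read from left to right, is a hetero-Diels-Alder reaction of a diene with a heterodienophile. Partner A is `[CH2:3]=[CH:5][C:2](=[CH2:8])C`, which bears C2, C3, C5 and C8, and partner B is `[O:1]=[CH:9]Cc1cccnc1`, which bears O1 and C9.

Read the drawing first. C8 and C3 are the two ends of the diene in partner A, with C2 and C5 between them and a methyl group on C2. C9 is the aldehyde carbon of partner B, O1 is its oxygen, and C9 carries a methylene group joined to a pyridine ring. C8-C9 forms and C3-O1 forms, so a six-membered ring with O1 in it closes in the product. C2-C5 rises to a double bond, while C8-C2, C5-C3 and C9-O1 each drop to a single bond.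

Now the reasoning from those structures. The forecaster reasoned that nothing would activate the carbonyl of partner B, since it saw no acid and no withdrawing group directly on it. The forecaster thought the methylene with its pyridyl ring would be a neutral spectator. It assumed that an unactivated aldehyde would be a poor partner for the diene. It thought the methyl group would enrich the diene only mildly. The forecaster concluded that the barrier should lie in the range usual for an uncatalysed carbonyl partner.

For the geometry, the forecaster reasoned that the methyl group on C2 would raise the electron density at C8. It expected C9 to be the electrophilic end of the carbonyl and O1 the nucleophilic end. The forecaster argued that C8-C9 should be the more advanced bond for that reason, and that C3-O1 should lag. It guessed a clearly asynchronous geometry, with C8-C9 the shorter distance and C3-O1 noticeably longer. The forecaster pictured one bond well formed and the other still loose at the saddle point, and it judged that transition state central.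

Now to what the calculation finds. The saddle point has a single imaginary frequency of 542i cm-1, and the path has a single stage. There the reacting atoms form a ring of six atoms, and the shape is exo.

Take the carbon-carbon bond. The optimised structure has a C8-C9 distance of 2.02 Å at the transition state. The forecast of 2.08 Å for C8-C9 proved 0.06 Å too long, which counts as a hit. The path carries this bond on to a C8-C9 distance of 1.53 Å at the product end of the path.

On the oxygen side, the optimised structure has a C3-O1 distance of 2.11 Å at the transition state. The forecast of 2.25 Å for C3-O1 proved 0.14 Å too long, which counts as a hit. This bond in turn runs on to a C3-O1 distance of 1.41 Å at the product end of the path.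

Lengths are one yardstick, and bond orders are another. Here the bond orders are of Wiberg's kind, in the IAO basis and the charges are IAO charges, at B3LYP-D3(BJ)/def2-SVP. The bond order of C8-C9 at the transition state, 0.49, is larger than that of C3-O1, 0.31. Inside the old framework of partner A, the saddle point has a C2-C5 bond order of 1.36 at the transition state, a C8-C2 bond order of 1.39 and a C5-C3 bond order of 1.53. On the carbonyl of partner B it has a C9-O1 bond order of 1.45.

The motion across the saddle point can be read as well. C8-C9 makes up 70% of the stretching of the two forming bonds in the imaginary mode, and C3-O1 makes up 30% of the stretching of the two forming bonds in the imaginary mode.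

Measured against the product, C8-C9 has covered 49% of the way to its product bond order at the transition state, and C3-O1 has covered 32% of the way to its product bond order. The two forming bonds have made 40% of their change in bond order on average. The blind forecast that the transition state would be central holds: the saddle point is central.

The frontier orbitals of the separate molecules come next. Partner A has the HOMO of partner A at -6.4 eV at B3LYP-D3(BJ)/def2-SVP and the LUMO of partner A at -0.8 eV at B3LYP-D3(BJ)/def2-SVP. Partner B has the HOMO of partner B at -6.9 eV at B3LYP-D3(BJ)/def2-SVP and the LUMO of partner B at -1.0 eV at B3LYP-D3(BJ)/def2-SVP. The gap from the HOMO of partner A to the LUMO of partner B at B3LYP-D3(BJ)/def2-SVP, 5.4 eV, is smaller than the gap from the HOMO of partner B to the LUMO of partner A at B3LYP-D3(BJ)/def2-SVP, 6.2 eV.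

That leaves the energy. Energies are given in enthalpy at ωB97M-V/def2-TZVP//B3LYP-D3(BJ)/def2-SVP in the gas phase and a barrier is counted from the separated molecules, unless something else is named. Across the whole step the calculation gives a reaction energy of -25.5 kcal/mol at ωB97M-V/def2-TZVP//B3LYP-D3(BJ)/def2-SVP in the gas phase, in enthalpy, between the separate, relaxed molecules of the two sides.

The last question is the height of the climb. One set of structures, the saddle point and the minima on both sides as optimised at B3LYP-D3(BJ)/def2-SVP, gives a barrier in enthalpy above the separated molecules in the gas phase of 18.8 kcal/mol at B3LYP-D3(BJ)/def2-SVP, 23.8 kcal/mol at M06-2X/6-311+G(d,p), 21.3 kcal/mol at M06-2X/6-31G(d), 22.0 kcal/mol at ωB97X-D/def2-SVP and 24.7 kcal/mol at ωB97M-V/def2-TZVP. The blind forecast of 30.0 kcal/mol for the barrier in enthalpy above the separated molecules at ωB97M-V/def2-TZVP//B3LYP-D3(BJ)/def2-SVP in the gas phase proved 5.3 kcal/mol too high.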